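The forecaster's first thought on seeing `N[C:9]([C:4](O)=[O:5])=[C:8](O)O` would be a ring closure. The atoms O5, C4, C9 and C8 already stand in a chain, and the drawn product `N[C:9]1=[C:4](O)[O:5][C:8]1(O)O` joins the two ends of that chain, so a ring of four atoms closes. Let us put that on the board and follow the reasoning for a moment.

The forecaster reasoned that the small ring with a double bond inside it should be costly to make. It expected the step to run strongly uphill. From there the forecaster concluded that the transition state should lie toward the product side, and that the new bond should already be substantially made at the crossing point. The forecaster thought the two hydroxyl groups on C8 would feed electron density into the double bond, so that C8 should be a poor target for an attacking oxygen. The forecaster argued that the amino group on C9 would steady the open form from which the climb is counted. The forecaster judged the carbonyl oxygen of an acid group to be a weak nucleophile, and it reasoned that nothing in the surroundings would help it along. The forecaster pictured the chain having to bend before any bonding would pay back. All of this led it to a guessed barrier, a guessed distance between O5 and C8, and a guessed position of the saddle point.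

Now we turn to the calculation, and we start with geometry. The reacting atoms form a ring of four atoms at the saddle point, which carries a single imaginary frequency of 218i cm-1. The optimised saddle point has C8-O5 at 1.94 Å at the transition state. On that distance, the forecast of 1.90 Å for C8-O5 was 0.04 Å too short, which counts as a hit. For comparison we write beside it C8-O5 at 1.57 Å at the product end of the path.

Next we ask how high the saddle point stands. A convention comes before the value: energies are given in electronic energy at M06-2X/def2-TZVP//B3LYP-D3(BJ)/def2-SVP in the gas phase, unless something else is named, and a barrier is counted from the minimum at the reactant end of the path. For the reverse view we also note what the ring itself costs, which the computed path puts as a 46.4 kcal/mol reaction energy in electronic energy between the minima at the two ends of the path at M06-2X/def2-TZVP//B3LYP-D3(BJ)/def2-SVP in the gas phase. The climb comes out as a barrier of 52.8 kcal/mol in electronic energy above the minimum at the reactant end of the path at M06-2X/def2-TZVP//B3LYP-D3(BJ)/def2-SVP in the gas phase. The blind forecast of 40.0 kcal/mol for the barrier in electronic energy above the minimum at the reactant end of the path at M06-2X/def2-TZVP//B3LYP-D3(BJ)/def2-SVP in the gas phase was 12.8 kcal/mol too low.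

What remains is how far along the saddle point sits, and for that we need bond orders and charges. Let us be clear on what these mean: charges are IAO charges and bond orders are Wiberg bond orders in the IAO basis, at B3LYP-D3(BJ)/def2-SVP. The chain at the saddle point shows a C8-O5 bond order of 0.39 at the transition state, a C8-C9 bond order of 0.97 and a C4-C9 bond order of 1.42. The former carbonyl link has a C4-O5 bond order of 1.25. On the carbon end we find a charge of 0.45 e on C8 at the reactant end of the path and a charge of 0.55 e on C8 at the transition state. On the oxygen end there is a charge of -0.51 e on O5 at the reactant end of the path and a charge of -0.55 e on O5 at the transition state. As for the course of the path, the path runs in one stage. For the new bond, C8-O5 has covered 53% of the way to its product bond order at the transition state. Regarding the place of the saddle point along the path, the blind forecast that the transition state would be late does not hold: the transition state is central.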